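How high is the barrier for the step drawn here, a question worth settling for a cobalt complex that carries a heterocyclic side chain on its alkene? The drawing sets the cobalt hydride alkene complex beside its branched alkyl product: `[CoH:5]<-1(<-[CH:1](Cn2c3c(cn2)c(SCC2CC2)ncn3)=[CH2:3]1)(<-[C-]#[O+])(<-[C-:4]#[O+])<-[P:2](c1ccccc1)(c1ccccc1)c1ccccc1>>[Co:5](<-[C-:4]#[O+])(<-[P:2](c1ccccc1)(c1ccccc1)c1ccccc1)(<-[C-]#[O+])[C@H:1]([CH3:3])Cn1c2ncnc(c2cn1)SCC1CC1`

The step is a hydride shift from cobalt to the end carbon of a bound alkene. The ligands on Co5 at the start include triphenylphosphine and two carbon monoxide ligands. Cobalt also holds the hydrogen H5 and, side-on, the alkene carbons C1 and C3. C1 carries a methylene link to a nitrogen of a pyrazole fused to a pyrimidine, and that ring system bears a cyclopropylmethyl sulfide. The energies and geometries were produced by a neural network potential named OrbMol v2; OrbMol v2 aims to copy ωB97M-V/def2-TZVPD, and a small network taught at that level on like steps corrected both geometries and energies. The complex was treated as a singlet at all three points.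

The forecaster was given the structures, the type of step, the method and a remark on the start, and no number. The forecaster counted a full electron shell at the metal in the starting form and reasoned that the product was an unsaturated alkyl, perhaps eased by a weak contact from the new methyl group. It judged the transfer of hydrogen to a held alkene on a late metal to be easy as a rule, the metal-hydrogen bond being weak and the alkene being near at hand. It reasoned, however, that the alkene had to turn first, at the price of partly lost back-donation, and that the electron-rich phosphine added a little to that price. It also expected the phosphine and the branched substituent on C1 to crowd the path, and it settled on a moderate barrier. It judged that the new carbon-hydrogen bond and the stronger metal-alkyl bond outweighed the lost metal-hydrogen and alkene bonds, while lost saturation at the metal and strain in the branched alkyl left only a modest release of energy. It expected a fairly early saddle point with some agostic character, with Co5-H5 only somewhat stretched and the hydrogen still well away from C3.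

The energies come first. Gas-phase electronic energy is meant, measured from the starting minimum. The calculation yields an 8.7 kcal/mol barrier. A single starting conformer underlies the barrier. The forecast of 11.0 kcal/mol for the barrier turned out 2.3 kcal/mol too high. The step ends 2.4 kcal/mol below its start, which leaves a barrier that comes to 11.1 kcal/mol for the way back. The guess for end minus start, -6.0 kcal/mol, turned out 3.6 kcal/mol too low.

The geometry comes next, beginning with the changes in bonding. C3-H5 forms while Co5-H5 and Co5-C3 turn into an agostic contact. The alkene starts turned across the bond from Co5 to H5 and has not fully lined up at the saddle point. On Co5, P2 starts beside H5, and at the end it still stands beside H5. Co5-H5 reads 1.48 Å at the top of the barrier, against 1.47 Å in the starting form and 1.75 Å in the final form. For Co5-H5 in the transition structure the forecast came to 1.52 Å, 0.04 Å too long. The angle C1-Co5-H5 is 87° at the top of the barrier. The new bond to C3 follows. C3-H5 goes from 1.68 Å at the top of the barrier to 1.16 Å in the final form. The forecast of 1.68 Å for C3-H5 at the saddle point met the computed value. Co5-C3 passes from 2.06 Å in the starting form to 2.10 Å at the top of the barrier and to 2.21 Å in the final form. At the end H5 and C3 are held by Co5 in an agostic contact that is not drawn. The alkene carbons and the carbonyl carbon C4 complete the picture around the metal. At the top of the barrier C1-C3 reads 1.40 Å; it is 1.39 Å in the starting form and 1.50 Å in the final form. At the top of the barrier Co5-C1 is 2.05 Å, in the final form 1.96 Å. Co5-C4 is 1.81 Å in the starting form, 1.77 Å at the top of the barrier and 1.75 Å in the final form.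

One arrangement of the ligands was computed, and no other reactive group of the molecule was examined. The electronic energies hold no zero-point energy, while a hydrogen moves in this step. The calculation did not choose which carbon ends on cobalt; the drawing set it.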